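Which groups sit on and next to the reacting atoms of `COc1ccc([C@:9]2([N+:2](=[O:7])[O-:6])CC[CH2:5]2)cc1>>COc1ccc([C:9]2=[CH:5]CC2)cc1.[N:2](=[O:7])[OH:6]`?

As drawn, from left to right, this step is a five-centre loss of nitrous acid from a nitroalkane.

The ring of the reactant `COc1ccc([C:9]2([N+:2](=[O:7])[O-:6])CC[CH2:5]2)cc1` has four carbon atoms. C9 is one of them, and it carries two groups outside the ring: the nitro group, bound through N2, and a para-methoxyphenyl group. C9 holds no hydrogen. Its ring neighbour C5 is a methylene carbon, and H5 is one of the two hydrogens on C5. In the nitro group, N2 bears a formal positive charge, O6 bears a formal negative charge, and O7 is drawn with a double bond to N2.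

What stands on the product side? There are two neutral molecules. One is `COc1ccc([C:9]2=[CH:5]CC2)cc1`, a cyclobutene in which C9 and C5 are the two alkene carbons. The para-methoxyphenyl group is bound to C9, and C5 holds one hydrogen. The other is `[O:7]=[N:2][OH:6]`, nitrous acid, in which the former H5 is bound to O6, O6 is bound to N2, and O7 is drawn with a double bond to N2.

Which bonds are gone, and which are new? C9-N2 breaks, and the nitrogen leaves the carbon skeleton with both of its oxygens. H5-C5 breaks as well. H5 passes from C5 to O6, where H5-O6 forms. C5-C9, a single bond in the reactant, rises to a double bond. The formal charges on N2 and O6 are gone on the product side.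

Both levels are run on one set of geometries, from B3LYP-D3(BJ)/def2-SVP; reaction energies are differences between the separate, relaxed molecules of the two sides; all energies are electronic energies in the gas phase. The reaction energy of this step is 26.0 kcal/mol at B3LYP-D3(BJ)/def2-SVP, 21.9 kcal/mol at ωB97M-V/def2-TZVP: a shift of -4.1 kcal/mol. In this class, with 66 steps counted, shifts run from -6.1 kcal/mol to -4.2 kcal/mol in eight cases of ten, with a median of -5.2 kcal/mol; this step is among those counted and lies over that span. For a further step of this class, take 5.2 kcal/mol off the value at B3LYP-D3(BJ)/def2-SVP, and the result estimates its reaction energy at ωB97M-V/def2-TZVP, allowing 1.0 kcal/mol (how far the span above reaches from its median); that margin is on the change of level alone. For this step the rule yields 26.0 kcal/mol less 5.2 kcal/mol, that is 20.8 kcal/mol; the calculation at ωB97M-V/def2-TZVP has 21.9 kcal/mol; 1.1 kcal/mol apart, outside the margin.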